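The one bond to be broken in `CO[C@@:8]1(c2ccncc2)[CH:1]=[CH:2][C:5]1=O>>CO/[C:8](c1ccncc1)=[CH:1]/[CH:2]=[C:5]=O` is C5-C8, and no bond has to be made between a new pair of atoms. The step drawn here, read from left to right, is an electrocyclic ring opening of a cyclobutenone to a vinylketene. The reactant contains a four-membered ring of the carbon atoms C8, C1, C2 and C5. C8 is the saturated ring carbon. It carries a methoxy group through the oxygen and a pyridine ring through the ring carbon opposite the pyridine nitrogen. Its four different neighbours are that oxygen, that pyridine carbon, C1 and C5, and the drawn structure defines it as a stereocentre. C1 and C2 each bear one hydrogen and are joined by the ring double bond. C5 is the carbonyl carbon: it holds a doubly bonded oxygen and stands between C2 and C8, with a single bond to each. Neither the reactant nor the product carries a formal charge. The pyridine ring is drawn the same on both sides of the arrow, and none of its bonds stands among those that change. With C5-C8 broken, three bonds along the chain change their order. C1-C8 rises to a double bond. C2-C1 drops to a single bond. C5-C2 rises to a double bond. The product is an open chain in which the pyridine ring is the one ring left. C8 now bears the methoxy group and the pyridine ring on a double bond to C1, and the drawn structure has the methoxy group and C2 on opposite sides of that double bond. C5 now bears two double bonds, one to C2 and one to the oxygen, which makes up the ketene end of the chain. In this class one molecule passes through the saddle point; level, geometries and harmonic frequencies: B3LYP-D3(BJ)/def2-SVP; an ideal gas, 298.15 K, 1 atm; barriers count from the minimum at the reactant end of the path. The Gibbs free energy of activation is the electronic barrier plus the changes in zero-point energy and thermal enthalpy, plus the entropy term, which is minus the temperature times the change in entropy. 19.8 kcal/mol in electronic energy, 18.0 kcal/mol in free energy: a correction of -1.8 kcal/mol. The entropy term alone comes to -0.3 kcal/mol: a single molecule keeps its translation and nearly all its rotation on the way to the saddle point. 96 reactions counted for the class: a median correction of -1.4 kcal/mol, four in five between -2.0 kcal/mol and -1.0 kcal/mol; here it lies inside that range. For a further reaction of the class: its electronic barrier less 1.4 kcal/mol, margin 0.6 kcal/mol: enough in at least four of five counted reactions. 19.8 kcal/mol less 1.4 kcal/mol leaves 18.4 kcal/mol; computed: 18.0 kcal/mol; the gap, 0.4 kcal/mol, lies inside the margin.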